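Four bonds are at stake in `CO[C:2]1=[N:7][C@H:9](C2OCCO2)[CH2:1]1>>CO[C:2](/[N:7]=[CH:9]\C1OCCO1)=[CH2:1]`: C1-C9, C1-C2, N7-C9 and C2-N7. The reactant is a four-membered ring that holds one nitrogen. Going round it, one meets C1, C2, N7 and C9. C2 carries the methoxy group, C9 carries the dioxolane ring and one hydrogen, and C1 is a methylene carbon. C1-C9 breaks. C1-C2 rises to a double bond and N7-C9 rises to a double bond, while C2-N7 drops to a single bond. The four atoms then form an open chain, and the methoxy group and the dioxolane ring stay on their carbons.

As drawn, from left to right, this step is a four-electron ring opening of a 1-azetine.

How high is the saddle point between the ring and the open chain? From which point is that height counted? How far does the number move when the geometries stay as they are and only the method for the energy changes? And where does the path end, relative to its start?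

The level is ωB97M-V/def2-TZVP//B3LYP-D3(BJ)/def2-SVP in the gas phase and the energies are given in electronic energy, unless something else is named; a barrier is counted from the reactant at its lowest located minimum. For this step the calculation arrives at a barrier in electronic energy above the reactant at its lowest located minimum at ωB97M-V/def2-TZVP//B3LYP-D3(BJ)/def2-SVP in the gas phase that comes to 43.4 kcal/mol.

One molecule reacts here, and any zero of the count lies on the reactant side. The path has a starting point of its own, the minimum at its reactant end. For the same saddle point, that choice of zero brings a barrier in electronic energy above the minimum at the reactant end of the path at ωB97M-V/def2-TZVP//B3LYP-D3(BJ)/def2-SVP in the gas phase that comes to 41.9 kcal/mol.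

Now the structures stay fixed and the method for the energy changes. Keeping the structures of the saddle point and of the minima on both sides as B3LYP-D3(BJ)/def2-SVP gave them, the barrier in electronic energy above the reactant at its lowest located minimum in the gas phase is 40.7 kcal/mol at B3LYP-D3(BJ)/def2-SVP, 39.9 kcal/mol at B3LYP/6-31G(d), 43.7 kcal/mol at M06-2X/def2-TZVP and 43.4 kcal/mol at ωB97M-V/def2-TZVP. Each value can be set against the method that produced the geometries. Going from B3LYP-D3(BJ)/def2-SVP to B3LYP/6-31G(d)//B3LYP-D3(BJ)/def2-SVP, in electronic energy in the gas phase, moves the barrier, counted from the reactant at its lowest located minimum, by 0.8 kcal/mol, which counts as about the same. The second comparison starts from the same reference. Going from B3LYP-D3(BJ)/def2-SVP to M06-2X/def2-TZVP//B3LYP-D3(BJ)/def2-SVP, in electronic energy in the gas phase, raises the barrier, counted from the reactant at its lowest located minimum, by 3.0 kcal/mol.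

That leaves the end of the path, the open chain `[CH2:1]=[C:2](/[N:7]=[CH:9]\C1OCCO1)OC`, in which C1 is a terminal methylene carbon. The step has a reaction energy in electronic energy between the minima at the two ends of the path at B3LYP-D3(BJ)/def2-SVP in the gas phase that comes to 6.4 kcal/mol. It also has a reaction energy in electronic energy between the minima at the two ends of the path at ωB97M-V/def2-TZVP//B3LYP-D3(BJ)/def2-SVP in the gas phase that comes to 12.4 kcal/mol.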